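`C1CC[C:7]([CH:6]=[O:2])=[C:5]([CH3:9])C1>>C1CC/[C:7](=[CH:6]/[OH:2])[C:5](=[CH2:9])C1`

`c1cncc([C:6]([C:7]2=[C:5]([CH3:9])CCCC2)=[O:2])c1>>c1cncc(/[C:6](=[C:7]2\CCCC[C:5]2=[CH2:9])[OH:2])c1`

Each of the two reactions drawn here, read from left to right, is a [1,5] sigmatropic shift of hydrogen from a methyl group, cis to the carbonyl group, to the oxygen of an enone or enal, giving a dienol.

The single change between the two structures lies on C6: the hydrogen member carries a hydrogen atom there, and the 3-pyridyl member carries a 3-pyridyl group, a pyridine ring bound through a ring carbon with one carbon atom between that carbon and the ring nitrogen. The rest of the two molecules is identical. Each reactant is a cyclohexene whose ring double bond bears a methyl group on one carbon and a carbonyl group on the adjacent carbon. The reactant of the hydrogen member is an aldehyde, and that of the 3-pyridyl member is a ketone. C5 is the ring carbon that bears the methyl carbon C9, C7 is the ring carbon that bears C6, and C6 is the carbonyl carbon, double-bonded to O2. H9 starts on C9. In both reactions H9-O2 forms and H9-C9 breaks. Between these two ends, C9-C5 rises to a double bond, C5-C7 drops to a single bond, C7-C6 rises to a double bond and C6-O2 drops to a single bond. The changed group sits next to O2, the atom that takes up H9, on a carbon that is an end of neither H9-O2 nor H9-C9. Each product is a dienol that keeps the six-membered ring, now with a methylene group on one ring carbon and, on the adjacent ring carbon, an exocyclic double bond to the carbon that bears the hydroxyl group and the changed group.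

The energies at both levels rest on the geometries optimised at B3LYP-D3(BJ)/def2-SVP; two barriers that lie 1.0 kcal/mol or less apart count as too close to call; every barrier below is an electronic energy in the gas phase; the zero of both barriers is the reactant at its lowest located minimum.

For the hydrogen member the barrier at M06-2X/def2-TZVP is 32.9 kcal/mol, for the 3-pyridyl member it is 33.9 kcal/mol: the two lie 1.0 kcal/mol apart, too close to call.

The hydrogen member comes to a barrier of 33.2 kcal/mol at ωB97M-V/def2-TZVP, the 3-pyridyl member to one of 34.4 kcal/mol: the two lie 1.2 kcal/mol apart, and the hydrogen member has the lower barrier.

The barriers move by +0.3 kcal/mol for the hydrogen member and by +0.5 kcal/mol for the 3-pyridyl member between M06-2X/def2-TZVP and ωB97M-V/def2-TZVP; with its sign, as the 3-pyridyl member's barrier less the hydrogen member's, the gap reads +1.0 kcal/mol and then +1.2 kcal/mol: a move of 0.2 kcal/mol.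

Over 199 counted pairs, made of 138 reactions of this class, 0.6 kcal/mol is the median size of a barrier's move and 0.2 kcal/mol that of a gap's; eight of ten gaps move by 0.3 kcal/mol or less; the order that is called at M06-2X/def2-TZVP, in 63 pairs, stands at ωB97M-V/def2-TZVP in 56, is turned round in none and is too close to call in 7; this pair is among those counted.

Where a further pair of the class comes in, take the gap at M06-2X/def2-TZVP as the estimate of the gap at ωB97M-V/def2-TZVP, usually to within 0.3 kcal/mol; the barriers themselves move at least twice as far: 0.6 kcal/mol in the median against 0.2 kcal/mol; the 0.3 kcal/mol comes from the spread of the gaps' moves and says nothing of the error of either level.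

This pair's gap moves by 0.2 kcal/mol, within the allowance of 0.3 kcal/mol; and an order that cannot be called at M06-2X/def2-TZVP is called at ωB97M-V/def2-TZVP: the lower barrier is the hydrogen member's.

How often such an estimate holds was counted on some computed cases of the class; for further cases it may hold less often.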